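What happens to this aryl ethyl sulfoxide, and how much does its barrier depend on the calculation behind it?

Start with the groups on the reacting atoms, as drawn in `FC(F)(F)c1ccc([S@@:1]([CH2:7][CH3:4])=[O:8])cc1>>[CH2:4]=[CH2:7].FC(F)(F)c1ccc([S:1][OH:8])cc1`. The step drawn here, read from left to right, is a sulfoxide syn elimination.

Sulfur S1 carries three groups: the oxygen O8, drawn with a double bond; an ethyl group, attached through its methylene carbon C7; and a benzene ring. S1 is drawn as a stereocentre. C7 bears two hydrogens besides its bonds to S1 and C4. C4, the methyl end of the ethyl group, bears three hydrogens, and H4 is the one that moves in this step. The ring has six carbons, and the trifluoromethyl group stands on the ring carbon para to the sulfur. Neither the ring nor the trifluoromethyl group holds a bond that changes. No atom in the drawing has a formal charge, and the step starts from one molecule.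

Now the bonds that change. H4 is handed from carbon to oxygen: the H4-C4 bond breaks and the H4-O8 bond forms. On the neighbouring carbon, the C7-S1 bond breaks, and the ethyl group leaves the sulfur. Between the two carbons, C4-C7 rises to a double bond.

Two molecules come out of the step. One is ethene, `[CH2:4]=[CH2:7]`, whose two carbons are now both methylene ends. The other is the sulfenic acid `[OH:8][S:1]c1ccc(C(F)(F)F)cc1`, in which S1 bears the ring and a single bond to O8, and O8 now bears the former H4.

On geometries from B3LYP-D3(BJ)/def2-SVP throughout: electronic energies in the gas phase, with barriers from the reactant at its lowest located minimum. This step's barrier is 23.3 kcal/mol at B3LYP-D3(BJ)/def2-SVP and 35.4 kcal/mol at ωB97M-V/def2-TZVP: it moves by +12.1 kcal/mol. That move has a median of +12.1 kcal/mol in its class (48 steps computed alike) and runs from +10.3 kcal/mol to +13.9 kcal/mol in eight of ten: this step lies inside that span. For a next step of this class computed alike: add the class's median to the barrier at B3LYP-D3(BJ)/def2-SVP and allow for 1.8 kcal/mol: in eight of ten or more of these steps the sum lay that near the barrier at ωB97M-V/def2-TZVP. For this step too the sum came within the allowance: 35.4 kcal/mol, 0.0 kcal/mol from its barrier at ωB97M-V/def2-TZVP; with nothing added the two barriers lie 12.1 kcal/mol apart; this step is itself among the 48 steps counted.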